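`C=[CH:5][C:3](=[C:9]=N)[OH:1]`

At the saddle point the reacting atoms C3, C5 and C9 form a ring of three atoms, and every bond that is made or lost in this step lies in it.

What do the drawn structures say about that ring? The reactant `C=[CH:5][C:3](=[C:9]=N)[OH:1]` carries a vinyl group through C5 on C3, the carbon that also bears the hydroxyl oxygen O1 and is joined to C9. In the product `[H]/N=[C:9](\[C-:3]=[O+:1]/[H])[CH:5]=C` the vinyl group stands on C9. So C5-C9 forms and C3-C5 breaks: the vinyl carbon passes from one carbon to its neighbour. As drawn, C3-C9 drops to a single bond and C3-O1 rises to a double bond, which leaves a formal negative charge on C3 and a formal positive charge on O1.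

Where were the structures found? The saddle point and the minima on both sides of it were optimised at B3LYP-D3(BJ)/def2-SVP in the gas phase, and every other level here is a single point on those structures. A convention comes before any energy: unless something else is named, an energy here is an electronic energy at B3LYP-D3(BJ)/def2-SVP in the gas phase, and a barrier is counted from the minimum at the reactant end of the path.

How high is the climb to the three-atom ring at the geometry's own level? The calculation finds a 59.6 kcal/mol barrier in electronic energy above the minimum at the reactant end of the path at B3LYP-D3(BJ)/def2-SVP in the gas phase. Between the two end points lies a reaction energy in electronic energy between the minima at the two ends of the path at B3LYP-D3(BJ)/def2-SVP in the gas phase that comes to 35.9 kcal/mol.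

What does the same level give once its dispersion term is left out? The single points yield a 59.9 kcal/mol barrier in electronic energy above the minimum at the reactant end of the path at B3LYP/def2-SVP//B3LYP-D3(BJ)/def2-SVP in the gas phase, along with a reaction energy in electronic energy between the minima at the two ends of the path at B3LYP/def2-SVP//B3LYP-D3(BJ)/def2-SVP in the gas phase that comes to 36.9 kcal/mol. As for the term itself, at B3LYP-D3(BJ)/def2-SVP, in electronic energy, the D3(BJ) dispersion term moves the barrier, counted from the minimum at the reactant end of the path, by 0.3 kcal/mol, which counts as about the same.

What remains is the third level. Its single points put the vinyl shift at a 58.9 kcal/mol barrier in electronic energy above the minimum at the reactant end of the path at ωB97M-V/def2-TZVP//B3LYP-D3(BJ)/def2-SVP in the gas phase, and they come with a reaction energy in electronic energy between the minima at the two ends of the path at ωB97M-V/def2-TZVP//B3LYP-D3(BJ)/def2-SVP in the gas phase that comes to 32.5 kcal/mol. Set against the geometry's own level, in electronic energy in the gas phase, the change from B3LYP-D3(BJ)/def2-SVP to ωB97M-V/def2-TZVP//B3LYP-D3(BJ)/def2-SVP moves the barrier, counted from the minimum at the reactant end of the path, by 0.7 kcal/mol, which counts as about the same.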